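Look first at what sits around the reacting atoms in `CC(O)(C[CH2:5]C)[CH:6]=[O:2]`. C6 is the carbon of an aldehyde group, doubly bonded to O2, and its other neighbour is a quaternary carbon that bears a methyl group and a hydroxyl group. From that quaternary carbon one methylene group leads on to C5. C5 is a plain saturated carbon with a methyl group and with the hydrogen H5. The product is `CC1(O)C[CH:5](C)[CH:6]1[OH:2]`, a ring of four carbon atoms with two hydroxyl groups on neighbouring carbons.

Which bonds have to change? C5-C6 forms and closes the carbocycle. O2-H5 forms and makes the new hydroxyl group. C5-H5 breaks. C6-O2 drops to a single bond. The reacting atoms C5, H5, O2 and C6 form a ring of four atoms at the transition state.

What would you expect from the structures alone? A forecaster who saw no number reasoned that the hydrogen would have to leave an unactivated saturated carbon directly through a cramped four-centre arrangement. It reasoned that the small new carbocycle would add its own cost at the saddle point, so it expected a very high barrier. The forecaster thought that the methyl group on C5 and the short tether could not make up for this. On the sequence, the forecaster argued that C6 should be the electrophilic site, so the contact between C5 and C6 was expected to develop first. The forecaster pictured O2 taking up H5 only once the two carbons would be close. From this it expected a late transition state, and it expected a path in two stages with the hydrogen shift completed in the second.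

Now walk along the computed path. Two conventions come before any number. For the energies, energies are given in electronic energy at B3LYP-D3(BJ)/def2-SVP in the gas phase, unless something else is named, and a barrier is counted from the minimum at the reactant end of the path. For the bonds, the charges are IAO charges and the bond orders are of Wiberg's kind, in the IAO basis.

Where do the atoms of the four-membered arrangement stand near the reactant end? Keep your eye on the distance between the two carbons and on the hydrogen: 22% into the stretch of the path in which the bonds change, the electronic energy at B3LYP-D3(BJ)/def2-SVP in the gas phase stands at 44.1 kcal/mol above the minimum at the reactant end of the path; C5-C6 is 2.13 Å long (bond order 0.09), O2-H5 is 1.84 Å long (0.00), C5-H5 is 1.07 Å long (0.77).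

Next, look for the top of the profile. Where does it lie? In the calculation, the transition state lies at 69% of the stretch of the path in which the bonds change. The height there comes out as a barrier of 84.9 kcal/mol in electronic energy above the minimum at the reactant end of the path at B3LYP-D3(BJ)/def2-SVP in the gas phase. On the same geometries, the second method gives a barrier of 83.2 kcal/mol in electronic energy above the minimum at the reactant end of the path at ωB97M-V/def2-TZVP//B3LYP-D3(BJ)/def2-SVP in the gas phase. As to the height, the blind forecast of 68.0 kcal/mol for the barrier in electronic energy above the minimum at the reactant end of the path at B3LYP-D3(BJ)/def2-SVP in the gas phase was 16.9 kcal/mol too low.

How does the saddle point stand between the two ends? The blind forecast that the transition state would be late does not hold: judged by how far the bond changes have come, the transition state is central.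

What about H5 at that point? The bond orders say that C5-H5 is further along than C5-C6 at the transition state, and at the transition state, O2-H5 is less advanced than C5-H5.

Now step past the summit and look at the same three bonds once again, above all at where H5 sits between C5 and O2: 76% into the stretch of the path in which the bonds change, the electronic energy at B3LYP-D3(BJ)/def2-SVP in the gas phase stands at 80.8 kcal/mol above the minimum at the reactant end of the path; C5-C6 is 1.86 Å long (bond order 0.66), O2-H5 is 1.22 Å long (0.43), C5-H5 is 1.61 Å long (0.12).

Two questions remain. One concerns the sequence of the two new bonds. The blind forecast that C5-C6 would change before O2-H5 along the path has the numbers leaning in its favour: they put C5-C6 ahead in bond order, though not by enough on every measure for a firm call. The other concerns the shape of the whole path, and here the forecast that the path would run in two stages does not hold: the path runs in one stage.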